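Right, look at this one with me: which bonds have to be made and broken in `C/[CH:1]=[CH:6]/[CH:8]=[CH:4]\[CH2:5]c1ccccc1>>C[CH2:1]/[CH:6]=[CH:8]\[CH:4]=[CH:5]\c1ccccc1`? H5-C5 breaks, and H5-C1 forms at the other end of the chain. C5 is the carbon that carries the phenyl ring, and C1 is the carbon that carries the methyl group. Between them you count three more carbons, C4, C8 and C6, and the double bonds have to move along that chain. C6-C1 drops to a single bond and C8-C6 rises to a double bond. C4-C8 drops to a single bond and C5-C4 rises to a double bond.

As drawn, from left to right, this step is a [1,5]-sigmatropic hydrogen shift.

So what do you want to know? How high is the saddle point on the way there, what lies between the two ends, and how far do those numbers differ from one level to the next? The saddle point and the minima on both sides were optimised at B3LYP-D3(BJ)/def2-SVP in gas phase, and every other level you meet today is a single point on those geometries.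

What follows is electronic energy at B3LYP-D3(BJ)/def2-SVP in the gas phase, with each barrier counted from the reactant at its lowest located minimum, wherever nothing else is named. For H5 to pass from C5 to C1, the calculation finds a 32.9 kcal/mol barrier above the reactant at its lowest located minimum, in electronic energy at B3LYP-D3(BJ)/def2-SVP in the gas phase. For the whole step you get a reaction energy that comes to -3.6 kcal/mol between the reactant and the product, each at its lowest located minimum, in electronic energy at B3LYP-D3(BJ)/def2-SVP in the gas phase.

Now keep those structures and change the level. What does B3LYP/def2-SVP give? The saddle point carries a 34.2 kcal/mol barrier above the reactant at its lowest located minimum, in electronic energy at B3LYP/def2-SVP//B3LYP-D3(BJ)/def2-SVP in the gas phase. The two minima are set apart by a reaction energy that comes to -4.1 kcal/mol between the reactant and the product, each at its lowest located minimum, in electronic energy at B3LYP/def2-SVP//B3LYP-D3(BJ)/def2-SVP in the gas phase. In electronic energy in the gas phase, the change from B3LYP-D3(BJ)/def2-SVP to B3LYP/def2-SVP//B3LYP-D3(BJ)/def2-SVP raises the barrier, counted from the reactant at its lowest located minimum, by 1.3 kcal/mol.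

Next, swap the basis set. This single point yields a 35.4 kcal/mol barrier above the reactant at its lowest located minimum, in electronic energy at B3LYP/6-31G(d)//B3LYP-D3(BJ)/def2-SVP in the gas phase. The two ends of the step come out with a reaction energy that comes to -4.3 kcal/mol between the reactant and the product, each at its lowest located minimum, in electronic energy at B3LYP/6-31G(d)//B3LYP-D3(BJ)/def2-SVP in the gas phase. In electronic energy in the gas phase, the change from B3LYP-D3(BJ)/def2-SVP to B3LYP/6-31G(d)//B3LYP-D3(BJ)/def2-SVP raises the barrier, counted from the reactant at its lowest located minimum, by 2.5 kcal/mol.

What about another basis set on the functional of the optimisation? Here you read off a 34.3 kcal/mol barrier above the reactant at its lowest located minimum, in electronic energy at B3LYP-D3(BJ)/def2-TZVP//B3LYP-D3(BJ)/def2-SVP in the gas phase. The step as a whole has a reaction energy that comes to -3.4 kcal/mol between the reactant and the product, each at its lowest located minimum, in electronic energy at B3LYP-D3(BJ)/def2-TZVP//B3LYP-D3(BJ)/def2-SVP in the gas phase. In electronic energy in the gas phase, the change from B3LYP-D3(BJ)/def2-SVP to B3LYP-D3(BJ)/def2-TZVP//B3LYP-D3(BJ)/def2-SVP raises the barrier, counted from the reactant at its lowest located minimum, by 1.4 kcal/mol.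

Keep that basis set and change the functional. What stands there? The same saddle point has a 37.1 kcal/mol barrier above the reactant at its lowest located minimum, in electronic energy at ωB97M-V/def2-TZVP//B3LYP-D3(BJ)/def2-SVP in the gas phase. For the two minima, you find a reaction energy that comes to -1.6 kcal/mol between the reactant and the product, each at its lowest located minimum, in electronic energy at ωB97M-V/def2-TZVP//B3LYP-D3(BJ)/def2-SVP in the gas phase. In electronic energy in the gas phase, the change from B3LYP-D3(BJ)/def2-SVP to ωB97M-V/def2-TZVP//B3LYP-D3(BJ)/def2-SVP raises the barrier, counted from the reactant at its lowest located minimum, by 4.2 kcal/mol.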